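Student: If someone sees only the drawn structures of this cycloaddition, how high a barrier and which bond lengths at the saddle point does the guess give, and how does that compare with the calculation?

Begin with what the forecaster could see, and what not. It had the two drawn reactants, the drawn product, the list of bonds that change, and the method that was going to be used. It had no energy, no length and no charge. To fix the names, partner A is `C[N-:2][N+:6]#[C:4]C(F)(F)F`, which bears N2, C4 and N6, and partner B is `C=[C:8]=[CH2:7]`, which bears C7 and C8. In partner A, as drawn, N2 carries a methyl group and the formal negative charge, N6 carries the formal positive charge, and C4 carries the trifluoromethyl group. In partner B, C8 is the middle carbon of three and C7 is a methylene end. C4-C7 forms and N2-C8 forms, and the product `C=[C:8]1[CH2:7][C:4](C(F)(F)F)=[N:6][N:2]1C` has a ring of five atoms with a methylene group left outside the ring on C8.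

Now the reasoning. The forecaster reasoned that the trifluoromethyl group would pull electron density out of partner A and leave an empty orbital weighted toward C4. It thought that the filled orbital of partner B would be weighted toward C7. From that pairing it expected the carbon-carbon contact to be the shorter of the two at the saddle point and the nitrogen-carbon contact the longer. The forecaster judged both partners to be reactive and expected the climb from the preassembled pair to be an easy one. It also expected a strong release of energy, since two new sigma bonds would be made, and it reasoned that the saddle point should therefore come early, with both new bonds still long.

Next, the calculation, starting with geometry. The optimised saddle point, where the reacting atoms make a ring of five, has C4-C7 measuring 2.32 Å at the transition state. On this carbon-carbon distance, the forecast of 2.20 Å for C4-C7 is 0.12 Å shorter than the calculated value and counts as a hit. The other contact appears as N2-C8 measuring 2.50 Å. The forecast of 2.50 Å for N2-C8 is exactly the calculated value and counts as a hit.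

For the energies a convention is needed: energies are given in electronic energy at B3LYP-D3(BJ)/def2-TZVP//B3LYP-D3(BJ)/def2-SVP in the gas phase, unless something else is named, and a barrier is counted from the complex of the two partners. Counted from the free reactants, the computed climb is a 4.9 kcal/mol barrier in electronic energy above the separated molecules at B3LYP-D3(BJ)/def2-SVP in the gas phase. From the pair already assembled, the calculation finds a 10.9 kcal/mol barrier in electronic energy above the complex of the two partners at B3LYP-D3(BJ)/def2-TZVP//B3LYP-D3(BJ)/def2-SVP in the gas phase. As to that height, the blind forecast of 11.0 kcal/mol for the barrier in electronic energy above the complex of the two partners at B3LYP-D3(BJ)/def2-TZVP//B3LYP-D3(BJ)/def2-SVP in the gas phase lies 0.1 kcal/mol over the calculated value and counts as a hit. Across the whole path one obtains a reaction energy in electronic energy between the minima at the two ends of the path at B3LYP-D3(BJ)/def2-TZVP//B3LYP-D3(BJ)/def2-SVP in the gas phase that comes to -76.9 kcal/mol.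

What remains is where the saddle point lies along the path, and that calls for bond orders: the charges are IAO charges and the bond orders are of Wiberg's kind, in the IAO basis, at B3LYP-D3(BJ)/def2-SVP. In this measure, C4-C7 has covered 24% of the way to its product bond order at the transition state, and N2-C8 has covered 15% of the way to its product bond order. Over both bonds, the two forming bonds have made 19% of their change in bond order on average. Concerning the position, the blind forecast that the transition state would be early holds: this is an early transition state. On the same geometries the more reliable ωB97M-V/def2-TZVP puts this step's reaction energy about 10 kcal/mol lower than B3LYP-D3(BJ)/def2-TZVP does, which would make it about -87 kcal/mol. ωB97M-V/def2-TZVP also gives this step a barrier of 12.5 kcal/mol above the complex of the two partners, though there it is not clearly the better level.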